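Note to self: one saddle point, several correct barriers. As drawn: `n1cccc(c1)-c1nc(SCc2ccc(cc2)Cl)n[c:6](c1C#N)[O-:7].C[CH2:4][Br:2]>>n1cccc(-c2c([c:6]([O:7][CH2:4]C)nc(SCc3ccc(cc3)Cl)n2)C#N)c1.[Br-:2]`. In the substrate, O7 carries the formal negative charge and sits on C6, a ring carbon with a ring nitrogen on one side and the carbon bearing the cyano group on the other. The same ring also bears a pyridine ring and a sulfur with a chlorobenzyl group, neither of them bonded to C6. In the bromoethane, C4 is a methylene carrying a methyl group and Br2. Between the two sides the new bond O7-C4 forms, C4-Br2 breaks, and bromide stands alone in the products. The step is a halide displacement at carbon by an aryloxide.

What is open: how high is the barrier, in which kind of energy, and counted from where? Conventions come next: the zero is the separated molecules, with gas-phase electronic energy, if nothing else is said. A neural network potential named OrbMol v2 produced the structures and energies. On those terms the step has a 12.8 kcal/mol barrier in electronic energy above the separate molecules. A single initial conformer stands behind the barrier.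

Now change the kind of energy. The same saddle point carries a 26.4 kcal/mol barrier in free energy (1 atm, 298 K, Grimme's treatment of low modes) above the separate molecules. Treating low modes after Grimme means that each vibration's entropy lies between that of a harmonic oscillator and that of a free rotor, the softer the vibration the closer to the rotor, while zero-point energy and enthalpy stay harmonic. Free energy instead of electronic energy lifts the barrier measured from the separated molecules by 13.6 kcal/mol.

Then the zero. Two partners offer two candidates: the isolated molecules, and the minimum that the pair forms. Taking the pair, the step carries a 22.7 kcal/mol barrier in electronic energy above the complex of the two partners. From the complex of the two partners the electronic barrier is 9.9 kcal/mol higher than from the separated molecules. The remaining number for this saddle point is a 24.0 kcal/mol barrier in free energy above the complex of the two partners. The potential was trained to match ωB97M-V/def2-TZVPD.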